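`C[CH2:7][N:9]=[CH2:8]`

Start with what sits on the reacting atoms. C7 is the methylene carbon of an ethyl group: it bears a methyl group, N9 and two hydrogens, H7 being one of them. N9 is the imine nitrogen, singly bonded to C7 and doubly bonded to C8. C8 is the terminal carbon of the imine and bears two hydrogens, H8 being one of them. The step as drawn: `C[CH2:7][N:9]=[CH2:8]>>C[CH:7]=[N+:9]=[CH-:8].[H][H]`. This step is classed by the bonds that change in it: a hydrogen-hydrogen bond forms, two carbon-hydrogen bonds break and a carbon-nitrogen single bond becomes a double bond; the other members are steps that start from one molecule, taken from two public data sets and computed anew, that share this pattern. The sorting looks at the changing bonds and at which of them share an atom, at nothing beyond in the molecule; the members hold up to 7 non-hydrogen atoms.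

The reactant is one neutral open-chain imine, and no ring is drawn on either side. H7 and H8 start on different carbons, with N9 between those carbons. C7-H7 breaks and C8-H8 breaks in the same step, and H8-H7 forms, which gives a free hydrogen molecule as the second product. C7-N9 rises to a double bond. In the organic product, N9 bears two double bonds and a formal positive charge, C7 bears the methyl group and one hydrogen, and C8 bears one hydrogen and a formal negative charge. The two formal charges cancel, leaving that product neutral overall.

Geometries from B3LYP-D3(BJ)/def2-SVP; on them electronic energies in the gas phase, barriers from the minimum at the reactant end of the path. This step's barrier is 71.3 kcal/mol at B3LYP-D3(BJ)/def2-SVP and 78.2 kcal/mol at ωB97M-V/def2-TZVP: it moves by +6.9 kcal/mol. Eight of ten of the 49 steps of its class computed alike show a move between +6.3 kcal/mol and +10.4 kcal/mol, with a median of +8.4 kcal/mol: this step lies inside that span. With the median of the class added, the barrier at B3LYP-D3(BJ)/def2-SVP met the one at ωB97M-V/def2-TZVP within 2.1 kcal/mol in eight of ten or more of the counted steps; the same sum and allowance serve for a next step computed alike. This step's own two misses: 6.9 kcal/mol with nothing added, 1.5 kcal/mol with the median added (79.7 kcal/mol against 78.2 kcal/mol); the second is within the allowance. This step belongs to the 49 steps counted.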